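In `C[C:1]1(C)[S:8][CH:7]=[CH:9][CH:4]=[C:5]1c1cc(F)cc(F)c1>>C[C:1](C)=[C:5](c1cc(F)cc(F)c1)/[CH:4]=[CH:9]\[CH:7]=[S:8]` the one bond to break is S8-C1, and no new bond forms between atoms that were apart, which opens the ring at that point. The starting material is a six-membered ring of one sulfur atom and five carbon atoms, with two double bonds in the ring. C1 is the saturated ring carbon: it carries two methyl groups and has S8 on one side and C5 on the other. C5 carries a phenyl ring with two fluorine atoms, each meta to the link to C5. C4, C9 and C7 each carry one hydrogen and no other group, and C7 is the ring carbon joined to S8. With S8-C1 gone, the double bonds of the chain move along by one position. C1-C5 rises to a double bond, and C1 becomes the dimethyl-substituted end of the chain. C5-C4 drops to a single bond while C4-C9 rises to a double bond. C9-C7 drops to a single bond while S8-C7 rises to a double bond. The product is an open chain with sulfur at one end, held to C7 by a carbon-sulfur double bond and bonded to nothing else.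
As drawn, this reaction is a six-electron ring opening of a 2H-thiopyran, in which the bond from sulfur to the saturated ring carbon breaks, to an open-chain thiocarbonyl compound with a cis middle double bond; a card (the numbers of one class's reactions, counted together) of that class is counted over 37 such reactions that we have computed ourselves; without exception they start from 2,2-dimethyl-2H-thiopyran, a 2,2-dimethyl-2H-thiopyran with one further group at position 3, 4, 5 or 6, or a 2H-thiopyran whose only group stands at position 6. A barrier counts from the minimum at the reactant end of the path; all energies are electronic, at ωB97M-V/def2-TZVP//B3LYP-D3(BJ)/def2-SVP in the gas phase. The barriers on the card centre on a median of 31.6 kcal/mol and, for eight of ten, stay between 30.2 kcal/mol and 32.4 kcal/mol. On its own members, one left out at a time, the card's estimate errs by 1.2 kcal/mol on the mean and stays within two kcal/mol for 89% of them. Left out in its turn, this reaction is given 31.6 kcal/mol. This reaction's own calculation finds a barrier of 30.7 kcal/mol. Held against the range that eight in ten of the card's barriers fill, this barrier lies inside it. 0.9 kcal/mol too high: so the estimate came out, a miss smaller than the card's mean error of 1.2 kcal/mol. At the saddle point, eight of ten of the card's reactions show S8-C1 at 2.61 Å to 2.70 Å; estimate 2.65 Å, calculation 2.65 Å.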